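The bonds to be made and broken are read from the labelled reaction `CC(=O)[C:1]#[N+:2][O-:8].c1cc([CH:5]=[CH2:4])cs1>>CC(=O)[C:1]1=[N:2][O:8][C@@H:5](c2ccsc2)[CH2:4]1`. The step drawn here, read from left to right, is a 1,3-dipolar cycloaddition of a nitrile oxide to an alkene. C1-C4 and O8-C5 are the two bonds that form, and no bond is drawn as breaking. One reactant, `CC(=O)[C:1]#[N+:2][O-:8]`, is a nitrile oxide: C1 is triple-bonded to N2, which carries the formal positive charge, and N2 is bonded to O8, which carries the formal negative charge. An acetyl group sits on C1. The other reactant, `[CH2:4]=[CH:5]c1ccsc1`, is an alkene with C4 as its methylene end. C5, the alkene's other carbon, carries one hydrogen and a thiophene ring, attached through a ring carbon one atom removed from sulfur. In the product `CC(=O)[C:1]1=[N:2][O:8][C@@H:5](c2ccsc2)[CH2:4]1`, C1-N2 drops to a double bond and C4-C5 drops to a single bond. Neither formal charge remains, and C1, N2, O8, C5 and C4 make up a five-membered ring. C5 becomes a stereocentre, drawn as a single enantiomer. One level serves throughout, B3LYP-D3(BJ)/def2-SVP, and the energies are electronic; every structure stays as optimised in the gas phase; a solvent model changes the energy alone; barriers are heights above the separated molecules. This step's barrier stands at 3.1 kcal/mol in the gas phase and at 4.2 kcal/mol in a conductor-like polarizable continuum model of acetonitrile: a change of +1.1 kcal/mol. Taking the 1,540 counted steps of the class together, the shifts centre on a median of +1.6 kcal/mol, with eight of ten inside +0.8 kcal/mol to +3.0 kcal/mol; this step is one of the counted; it lies within that span. Turning to a further step of this class, its barrier in the gas phase plus 1.6 kcal/mol stands for the one in the conductor-like model of acetonitrile, plus or minus 1.4 kcal/mol, the span's greatest distance from the median; the margin tells how well the one medium's barrier can stand in for the other's, nothing on the continuum model's accuracy; the margin of this class is larger than half of its median shift (1.4 kcal/mol against 1.6 kcal/mol): in eight of ten counted steps the barrier shifts the same way, by +0.8 kcal/mol at one end and +3.0 kcal/mol at the other. Taking this step as the case, 3.1 kcal/mol plus 1.6 kcal/mol is 4.7 kcal/mol, beside 4.2 kcal/mol computed in the conductor-like model of acetonitrile, a distance of 0.5 kcal/mol, inside the margin; had nothing been added, 1.1 kcal/mol would lie between the two.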